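Question: trace the step below along its path from the reactant end to the product end, and state where the transition state lies and in what sequence the bonds change.

Answer: at the reactant end the molecule is `C[N:5]([Cl:9])[B-:7]1([CH2:4]c2ccccc2)OCCO1`. Boron B7 bears the negative formal charge and has four neighbours: the two oxygens of a five-membered ring, the methylene carbon C4 of a benzyl group, and the nitrogen N5. Besides B7, N5 holds a methyl group and the chlorine Cl9. C4 has no bond to N5 in this structure.

The drawn reaction is `C[N:5]([Cl:9])[B-:7]1([CH2:4]c2ccccc2)OCCO1>>C[N:5]([B:7]1OCCO1)[CH2:4]c1ccccc1.[Cl-:9]`. As drawn, from left to right, this step is a shift of carbon from boron to nitrogen with loss of chloride.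

Reading the two sides against each other gives the changes. C4-N5 forms. C4-B7 breaks. N5-Cl9 breaks, and Cl9 leaves as chloride, `[Cl-:9]`. Two bonds break and one forms. The neutral product `C[N:5]([CH2:4]c1ccccc1)[B:7]1OCCO1` has a three-coordinate boron: B7 keeps its ring and N5, and N5 carries the methyl group, the benzyl group and B7. The negative formal charge stands on B7 on the left and on Cl9 on the right. The five-membered ring with its two oxygens is drawn alike on both sides. The drawing leaves open the height of the barrier and the sequence of the three changes.

Here the level is B3LYP-D3(BJ)/ma-def2-SVP (with p functions on hydrogen) in a conductor-like polarizable continuum model of tetrahydrofuran, energies are told in electronic energy and a barrier is measured from the minimum at the reactant end of the path, save where something else is named; the geometries were optimised in that medium too. By bond order is meant the Wiberg bond order in the IAO basis, by charge the IAO charge.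

Where does the transition state lie? The transition state is reached at 29% of the stretch of the path in which the bonds change. The calculation finds an 8.5 kcal/mol barrier at B3LYP-D3(BJ)/ma-def2-SVP (with p functions on hydrogen) in a conductor-like polarizable continuum model of tetrahydrofuran, in electronic energy, above the minimum at the reactant end of the path. Beside it stands a 19.7 kcal/mol barrier at ωB97M-V/def2-TZVP//B3LYP-D3(BJ)/ma-def2-SVP (with p functions on hydrogen) in a conductor-like polarizable continuum model of tetrahydrofuran, in electronic energy, above the minimum at the reactant end of the path.

How far have the bond changes come there? Judged by how far the bond changes have come at the transition state, 37% on average (under 40% early, over 60% late), the transition state is early; the per cent of the stretch says where it lies on the way, which is another measure.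

Do the bonds change together or one after the other? Along the path N5-Cl9 changes before C4-N5. Along the path the bonds change in one stage. Bond by bond, N5-Cl9 has made half of its change by 26% of the stretch of the path in which the bonds change, C4-B7 has made half of its change by 41% of that stretch, and C4-N5 has made half of its change by 54% of that stretch.

Next, look at C4-N5, C4-B7 and N5-Cl9 once more. 49% of the way along the stretch of the path in which the bonds change, the electronic energy at B3LYP-D3(BJ)/ma-def2-SVP (with p functions on hydrogen) in a conductor-like polarizable continuum model of tetrahydrofuran lies 3.6 kcal/mol above the minimum at the reactant end of the path; C4-N5 measures 2.20 Å (bond order 0.44), C4-B7 measures 2.02 Å (0.32), N5-Cl9 measures 2.61 Å (0.13). Then look at C4 and Cl9 again. 99% of the way along that stretch, the energy lies at -38.5 kcal/mol; C4-N5 measures 1.59 Å (bond order 0.90), C4-B7 measures 2.27 Å (0.06), N5-Cl9 measures 3.21 Å (0.01). From the point at 99% of that stretch the energy has 34.4 kcal/mol yet to fall to the minimum at the product end of the path. The calculation gives a reaction energy of -72.9 kcal/mol at B3LYP-D3(BJ)/ma-def2-SVP (with p functions on hydrogen) in a conductor-like polarizable continuum model of tetrahydrofuran, in electronic energy, between the minima at the two ends of the path. On the same geometries the more reliable ωB97M-V/def2-TZVP gives this step a reaction energy of -64.4 kcal/mol.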